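`[c:10]1([c:8]([OH:5])c2cccc(c2c[cH:6]1)CC)-[c:2]1[c:7]([C:4]([OH:3])=O)c(c[o:1]1)C`

The part that moves is the bond C10-C2, which joins a naphthalene ring system to a furan ring. The whole molecule reads as follows: `[c:10]1([c:8]([OH:5])c2cccc(c2c[cH:6]1)CC)-[c:2]1[c:7]([C:4]([OH:3])=O)c(c[o:1]1)C`. The motion is the passage of two linked aromatic rings through a common plane. Every bond stays in place throughout, and start and end carry the same drawing. Both energies and geometries were produced by the neural network potential OrbMol v2. C10 lies in the naphthalene ring that also holds C6 and C8, while an ethyl group sits on the far ring. The furan ring runs from O1 through C2 to C7, and then on through a carbon bearing a methyl group and a carbon bearing a hydrogen. C4 carries a doubly bonded oxygen and the hydroxy oxygen O3, which makes a carboxylic acid. Reading outward from the axis gives its neighbours. Next to the axis, C7 bears an acyl carbon, O1 is bare, C8 bears a hydroxy group and C6 bears a hydrogen. In the flat form C8 lines up with O1, and C6 with C7.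

The drawing leaves several matters open. How far do the rings stand out of the plane at each stage? How tightly do the facing atoms meet on the way through? Does the axis change in length, and does the carboxylic acid stay still while the rings turn? What does the passage cost, and do start and end differ in energy?

The potential imitates ωB97M-V with def2-TZVPD. The shape comes first, taken in order along the path. Before the turn the twist about C10-C2 is about 45°, at the transition state 11°, after the turn about 45°. At the saddle point the torsion angle C8-C10-C2-C7 comes to 166°. H5 sits on the oxygen attached to C8, and O1 is the furan oxygen. At the saddle point, where C8 meets O1, H5···O1 is down to 1.76 Å. Where C6 passes C7, the nearest approach is H6···O3 at 2.14 Å. At the saddle point C10-C2 comes to 1.47 Å; it is 1.46 Å before the turn and 1.46 Å after the turn. The angle C10-C2-O1 keeps the value 116° from start to end. The group joined through C7-C4 turns as well.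

Barriers count from the first minimum, as gas-phase electronic energy. The path from the start to the saddle point climbs a barrier of 3.8 kcal/mol. The path began from one initial conformer. The end minus the start comes to 0.0 kcal/mol, and the two count as level. Only this passage was computed, not the one that brings C8 past C7.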